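A: Read the ring as drawn, `[O:7]1[CH2:6][O:9][CH2:2][CH2:3][CH2:5]1`. Six atoms, all joined by single bonds. C6 is a methylene group that sits between the two oxygens O7 and O9. C2 and C5 are methylene groups with one oxygen neighbour each, and C3 is a methylene group with carbon on both sides.

B: And the products?

A: Three pieces: `[CH2:5]=[CH2:3]`, `[O:7]=[CH2:6]` and `[O:9]=[CH2:2]`. Three alternate ring bonds are given up: C3-C2 breaks, C5-O7 breaks, C6-O9 breaks. The three ring bonds in between stay. C3-C5 rises to a double bond, O7-C6 rises to a double bond, and O9-C2 rises to a double bond. The six reacting atoms are the ring itself.

B: What would one expect from the structures alone?

A: The forecaster reasoned that nothing in the ring could leave as a separate group, so it expected a single transition state. The forecaster judged the bond at the acetal carbon to be the weakest link, since a lone pair on O7 could feed into C6 as O9 departs. It expected C6-O9 to change before C5-O7, which it thought to be an ordinary ether bond without such help. The forecaster pictured that bond as nearly gone before the others moved, so the path should run in two stages within that one transition state.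

B: And the height and the position of the top?

A: The forecaster argued that three single bonds would be traded for three pi bonds in a ring that would release nothing, so the climb should be costly. It expected breaking and pi-bond making to be evenly advanced at the top, so the transition state should be central.

B: Conventions, then, ahead of any number.

A: On energies, what follows is electronic energy at B3LYP-D3(BJ)/def2-SVP in the gas phase wherever nothing else is named, with each barrier counted from the minimum at the reactant end of the path. On bonds, by bond order is meant the Wiberg bond order in the IAO basis.

B: Which place on the path do you look at, and what in the molecule?

A: The three breaking bonds side by side, close to the top: at 50% of the stretch of the path in which the bonds change the electronic energy at B3LYP-D3(BJ)/def2-SVP in the gas phase is 75.1 kcal/mol above the minimum at the reactant end of the path, with C3-C2 at 2.05 Å (bond order 0.45), C5-O7 at 2.08 Å (0.32), C6-O9 at 1.85 Å (0.43).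

B: Where does the transition state itself lie?

A: The calculation finds that the transition state lies at 52% of the stretch of the path in which the bonds change. On its character, the blind forecast that the transition state would be central does not hold: judged by how far the bond changes have come, the transition state is late.

B: How high is the top?

A: The calculation gives a barrier of 75.1 kcal/mol in electronic energy above the minimum at the reactant end of the path at B3LYP-D3(BJ)/def2-SVP in the gas phase. On the same geometries it gives a barrier of 82.2 kcal/mol in electronic energy above the minimum at the reactant end of the path at ωB97M-V/def2-TZVP//B3LYP-D3(BJ)/def2-SVP in the gas phase. On the height, the blind forecast of 62.0 kcal/mol for the barrier in electronic energy above the minimum at the reactant end of the path at B3LYP-D3(BJ)/def2-SVP in the gas phase came out 13.1 kcal/mol too low.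

B: Now the product side. What remains of the three bonds there?

A: Look at the same three distances once the fragments are separating: at 74% of the stretch of the path in which the bonds change the electronic energy at B3LYP-D3(BJ)/def2-SVP in the gas phase is 67.6 kcal/mol above the minimum at the reactant end of the path, with C3-C2 at 2.28 Å (bond order 0.17), C5-O7 at 2.26 Å (0.10), C6-O9 at 2.04 Å (0.20).

B: Does the path show one event or two?

A: On the shape, the blind forecast that the path would run in two stages does not hold: the path runs in one stage.

B: And the sequence of the two carbon-oxygen bonds?

A: The midpoints are what the calculation offers: C6-O9 is half changed at 45% of the stretch of the path in which the bonds change, and C5-O7 is half changed at 40% of that stretch. On the sequence, the blind forecast that C6-O9 would change before C5-O7 along the path stays open: the calculation does not settle it.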